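`CC(=O)O/C(C)=[C:1]1/[CH2:3][C:8](=O)[O:9]1`

The lactone is a four-membered ring made of C1, the methylene carbon C3, the carbonyl carbon C8 and the ring oxygen O9. C1 carries an exocyclic double bond to a carbon that bears a methyl group and an acetoxy group, and C8 carries the carbonyl oxygen outside the ring. The step as drawn is `CC(=O)O/C(C)=[C:1]1/[CH2:3][C:8](=O)[O:9]1>>CC(=O)OC(C)=[C:1]=[CH2:3].O=[C:8]=[O:9]`. As drawn, from left to right, this step is a loss of carbon dioxide from a 4-alkylidene beta-lactone to an allene. Two bonds break, C3-C8 and O9-C1. C3-C1 rises to a double bond in the allene, and C8-O9 rises to a double bond in carbon dioxide.

The forecaster pictured a transition state with the ring carbon-oxygen bond much more broken than the carbon-carbon bond. Positive charge should then develop at C1, and the forecaster supposed that the acetoxy oxygen would help to stabilize it through the double bond, which is probably mistaken, as the orbital that empties at C1 lies at right angles to that π bond. On the forecaster's premise, that help should lower the barrier. The rupture of the carbon-oxygen bond and the twisting of the alkene should still demand energy. For the overall energy, the forecaster reasoned that the release of carbon dioxide and the opening of the small ring would favour the products. The cumulated double bond of the allene should pay part of that back. On balance the products were expected to lie below the reactant.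

What follows is electronic energy at ωB97M-V/def2-TZVP on geometries from B3LYP-D3(BJ)/def2-SVP in the gas phase wherever nothing else is named, with each barrier counted from the reactant at its lowest located minimum. For the climb to the saddle point, the calculation arrives at a barrier in electronic energy above the reactant at its lowest located minimum at ωB97M-V/def2-TZVP//B3LYP-D3(BJ)/def2-SVP in the gas phase that comes to 52.9 kcal/mol. The blind forecast of 37.0 kcal/mol for the barrier in electronic energy above the reactant at its lowest located minimum at ωB97M-V/def2-TZVP//B3LYP-D3(BJ)/def2-SVP in the gas phase came out 15.9 kcal/mol too low.

How does this figure stand beside those of other levels on the same structures? Keeping the structures of the saddle point and of the minima on both sides as B3LYP-D3(BJ)/def2-SVP gave them, the barrier in electronic energy above the reactant at its lowest located minimum in the gas phase is 48.5 kcal/mol at B3LYP-D3(BJ)/def2-SVP, 49.6 kcal/mol at B3LYP/6-31G(d), 52.7 kcal/mol at ωB97X-D/6-311+G(d,p) and 52.9 kcal/mol at ωB97M-V/def2-TZVP. Each level can also be read against the one that supplied the geometries. In electronic energy in the gas phase, the change from B3LYP-D3(BJ)/def2-SVP to B3LYP/6-31G(d)//B3LYP-D3(BJ)/def2-SVP raises the barrier, counted from the reactant at its lowest located minimum, by 1.1 kcal/mol. Likewise, in electronic energy in the gas phase, the change from B3LYP-D3(BJ)/def2-SVP to ωB97X-D/6-311+G(d,p)//B3LYP-D3(BJ)/def2-SVP raises the barrier, counted from the reactant at its lowest located minimum, by 4.2 kcal/mol.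

The step leads on to the allene and carbon dioxide. The path ends with a reaction energy of -4.7 kcal/mol in electronic energy between the minima at the two ends of the path at B3LYP-D3(BJ)/def2-SVP in the gas phase. The calculation finds a reaction energy of -1.7 kcal/mol in electronic energy between the minima at the two ends of the path at ωB97M-V/def2-TZVP//B3LYP-D3(BJ)/def2-SVP in the gas phase. The step has a reaction energy of 2.0 kcal/mol in electronic energy between the separate, relaxed molecules of the two sides at ωB97M-V/def2-TZVP//B3LYP-D3(BJ)/def2-SVP in the gas phase. The blind forecast of -9.0 kcal/mol for the reaction energy in electronic energy between the separate, relaxed molecules of the two sides at ωB97M-V/def2-TZVP//B3LYP-D3(BJ)/def2-SVP in the gas phase came out 11.0 kcal/mol too low.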